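As drawn, the diene `ClC1=CCC=C1` is a five-membered carbocycle with two double bonds and one methylene group. Its labelled form, `Cl[C:6]1=[CH:9]C[CH:3]=[CH:2]1`, places the chlorine on C6, an inner carbon of the diene unit; the termini C9 and C3 each bear a hydrogen and are both joined to the ring methylene. The alkene partner `C=CC(=O)OC`, labelled `COC(=O)[CH:7]=[CH2:5]`, carries a methyl ester group on C7, while C5 is an unsubstituted methylene end.

The product `COC(=O)[C@H:7]1[CH2:5][C@H:9]2C[C@@H:3]1[CH:2]=[C:6]2Cl` tells which atoms must meet. C9-C5 forms and C3-C7 forms, so the ester-bearing carbon is attached to the diene terminus remote from the chlorine-bearing carbon. C9-C6 drops to a single bond, C2-C3 drops to a single bond and C5-C7 drops to a single bond, while C6-C2 rises to a double bond that keeps the chlorine on it. At the saddle point the reacting atoms form a ring of six atoms, the diene unit is s-cis, and the approach located is the exo one.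

The structures say nothing about the height of the barrier, and a barrier is always quoted at some level. How far does the number for this one saddle point depend on the level at which the energy is evaluated? What part of it is the dispersion term? For what follows, the level is B3LYP-D3(BJ)/def2-SVP in the gas phase and the energies are given in electronic energy, unless something else is named; a barrier is counted from the separated molecules. The saddle point and the minima on both sides were optimised at that level only; each other level enters as a single point on those structures.

The shifts come before the barriers. Within the geometry's own level, at B3LYP-D3(BJ)/def2-SVP, in electronic energy, the D3(BJ) dispersion term lowers the barrier, counted from the separated molecules, by 9.5 kcal/mol. Turning to the other levels one by one, in electronic energy in the gas phase, the change from B3LYP-D3(BJ)/def2-SVP to M06-2X/def2-TZVP//B3LYP-D3(BJ)/def2-SVP raises the barrier, counted from the separated molecules, by 5.9 kcal/mol. Next, in electronic energy in the gas phase, the change from B3LYP-D3(BJ)/def2-SVP to PBE0-D3(BJ)/def2-SVP//B3LYP-D3(BJ)/def2-SVP lowers the barrier, counted from the separated molecules, by 2.6 kcal/mol. Finally, in electronic energy in the gas phase, the change from B3LYP-D3(BJ)/def2-SVP to ωB97X-D/def2-SVP//B3LYP-D3(BJ)/def2-SVP raises the barrier, counted from the separated molecules, by 4.2 kcal/mol.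

What barriers result for this step? The optimisation level itself yields a barrier of 5.6 kcal/mol in electronic energy above the separated molecules at B3LYP-D3(BJ)/def2-SVP in the gas phase. With the dispersion term left out, the calculation finds a barrier of 15.1 kcal/mol in electronic energy above the separated molecules at B3LYP/def2-SVP//B3LYP-D3(BJ)/def2-SVP in the gas phase. The single point that comes next has a barrier of 11.5 kcal/mol in electronic energy above the separated molecules at M06-2X/def2-TZVP//B3LYP-D3(BJ)/def2-SVP in the gas phase. Then comes a barrier of 3.0 kcal/mol in electronic energy above the separated molecules at PBE0-D3(BJ)/def2-SVP//B3LYP-D3(BJ)/def2-SVP in the gas phase. The remaining single point shows a barrier of 9.9 kcal/mol in electronic energy above the separated molecules at ωB97X-D/def2-SVP//B3LYP-D3(BJ)/def2-SVP in the gas phase.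

The reaction energies are taken in the same order of levels. The computed value at the optimisation level is a reaction energy of -29.9 kcal/mol in electronic energy between the separate, relaxed molecules of the two sides at B3LYP-D3(BJ)/def2-SVP in the gas phase. Beside it stand a reaction energy of -21.4 kcal/mol in electronic energy between the separate, relaxed molecules of the two sides at B3LYP/def2-SVP//B3LYP-D3(BJ)/def2-SVP in the gas phase and a reaction energy of -29.0 kcal/mol in electronic energy between the separate, relaxed molecules of the two sides at M06-2X/def2-TZVP//B3LYP-D3(BJ)/def2-SVP in the gas phase. The series closes with a reaction energy of -40.0 kcal/mol in electronic energy between the separate, relaxed molecules of the two sides at PBE0-D3(BJ)/def2-SVP//B3LYP-D3(BJ)/def2-SVP in the gas phase and a reaction energy of -36.4 kcal/mol in electronic energy between the separate, relaxed molecules of the two sides at ωB97X-D/def2-SVP//B3LYP-D3(BJ)/def2-SVP in the gas phase.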